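Which bonds have to be made and broken here, and between which labelled atoms? Read them off the reaction: `COC(=O)[CH:9]=[N+:8]=[N-:4].FC(F)(F)[C:2]#[N:3]>>COC(=O)[C@@H:9]1[N:8]=[N:4][N:3]=[C:2]1C(F)(F)F`. As drawn, from left to right, this step is a 1,3-dipolar cycloaddition of a diazo compound to a nitrile.

Take the two molecules in turn, as you see them drawn. The left one, `COC(=O)[CH:9]=[N+:8]=[N-:4]`, is methyl diazoacetate. Its carbon C9 carries one hydrogen and the methyl ester group, and it is doubly bonded to N8, the nitrogen with the formal plus charge. The terminal nitrogen N4 holds the formal minus charge. The partner, `[N:3]#[C:2]C(F)(F)F`, is trifluoroacetonitrile: its carbon C2 carries the trifluoromethyl group and is triply bonded to the terminal nitrogen N3.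

What has to be made? Two bonds form. C9-C2 joins the diazo carbon to the nitrile carbon, and N4-N3 joins the terminal nitrogen of the diazo unit to the nitrile nitrogen. And what has to be broken? Count the lines in the drawing and you find that no bond breaks outright. C9-N8 drops to a single bond, and C2-N3, a triple bond in the nitrile, stands as a double bond in the product.

The calculated transition state holds the reacting atoms in a ring of five, and its ester carbonyl group is s-cis to the reacting C9-N8 double bond.

What is new in the product, `COC(=O)[C@@H:9]1[N:8]=[N:4][N:3]=[C:2]1C(F)(F)F`? It has a five-membered ring of C9, N8, N4, N3 and C2, and no atom in it bears a formal charge. C9 is now a stereocentre with four single bonds, bearing its hydrogen and the ester group, while C2 bears the trifluoromethyl group.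

Counted from the separated molecules: electronic energies, gas phase, geometries from B3LYP-D3(BJ)/def2-SVP throughout. From B3LYP-D3(BJ)/def2-SVP to ωB97M-V/def2-TZVP this step's barrier goes from 12.8 kcal/mol to 17.3 kcal/mol: by +4.5 kcal/mol. That move has a median of +3.5 kcal/mol in its class (47 steps computed alike) and runs from +2.8 kcal/mol to +7.6 kcal/mol in eight of ten: this step lies inside that span. For a next step of this class computed alike: add the class's median to the barrier at B3LYP-D3(BJ)/def2-SVP and allow for 4.1 kcal/mol: in eight of ten or more of these steps the sum lay that near the barrier at ωB97M-V/def2-TZVP. This step's own sum, 16.3 kcal/mol, misses its barrier at ωB97M-V/def2-TZVP by 1.0 kcal/mol: within the allowance; taken as it is, the barrier at B3LYP-D3(BJ)/def2-SVP misses that at ωB97M-V/def2-TZVP by 4.5 kcal/mol; this step is one of the 47 steps counted.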